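What did the forecaster have in front of it, and what was withheld? It had the drawn structures: the alkene `C[CH2:9][CH:4]=[C:7](C)[CH3:3]` on one side, the diene `C=C(C)/C=C\C` and the molecule `[H][H]` on the other. It had the list of bonds that change. It had no length, no bond order and no energy from the calculation.

The drawings alone say this much. H3 sits on C3, a methyl carbon attached to C7. H9 sits on C9, the methylene carbon attached to C4. C3-H3 breaks, C9-H9 breaks, and H9-H3 forms. C7-C4 drops to a single bond, while C3-C7 rises to a double bond and C9-C4 rises to a double bond. The reacting atoms H3, C3, C7, C4, C9 and H9 close a ring of six atoms at the transition state.

How did the forecaster get from there to its guesses? The forecaster reasoned that two strong bonds from carbon to hydrogen would have to give way almost at once. It reasoned that the two hydrogens would also have to come close to one another across the ends of the four-carbon unit, so the distortion should be severe and the barrier should be high. The forecaster judged the step to be endothermic, since a stable alkene would be traded for a diene and dihydrogen with a net loss of bond energy. The forecaster inferred that this should push the transition state toward the product side, so it expected a late one. The breaking C3-H3 bond should then be considerably stretched, and the forming H9-H3 bond should already be fairly short.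

What has to be known first to test this? The geometry of the saddle point, starting with the new bond between the hydrogens. The optimised structure has H9-H3 at 0.92 Å at the transition state, to be set beside H9-H3 at 0.76 Å at the product end of the path. The blind forecast of 0.95 Å for H9-H3 at the transition state was 0.03 Å too long, which counts as a hit.

Next comes the methyl hydrogen and the distance it has travelled from its carbon. The path starts with C3-H3 at 1.10 Å at the reactant end of the path, and the saddle point shows C3-H3 at 1.67 Å at the transition state. On this length, the forecast of 1.45 Å for C3-H3 was 0.22 Å too short. What of the partner bond at the other end of the carbon chain? There, C9-H9 at the transition state, 1.65 Å, and C3-H3, 1.67 Å, are about the same.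

Lengths say where the atoms are; how much bonding is left is a separate question, and it needs a definition: charges are IAO charges and bond orders are Wiberg bond orders in the IAO basis, at B3LYP-D3(BJ)/def2-SVP. By that measure H9-H3 stands at 60% of its change in bond order at the transition state, and C3-H3 stands at 67% of its change in bond order. For the other bond from carbon to hydrogen, C9-H9 stands at 68% of its change in bond order. The carbon frame at the same point has C3-C7 with a bond order of 1.47, C7-C4 with a bond order of 1.40 and C9-C4 with a bond order of 1.47. Over the bonds that are made and unmade, the three forming and breaking bonds have made 65% of their change in bond order on average. As to where the saddle point lies on the path, the blind forecast that the transition state would be late holds: the saddle point is late.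

Does the change come in separate episodes? In the calculation the path runs in one stage, and along the path C9-H9 and C3-H3 change together.

That leaves the energies, and before any of them a convention has to be fixed: barriers are counted from the minimum at the reactant end of the path; unless something else is named they are given in electronic energy, in the gas phase, at M06-2X/def2-TZVP//B3LYP-D3(BJ)/def2-SVP. Between its two ends the step has a 35.0 kcal/mol reaction energy in electronic energy between the minima at the two ends of the path at M06-2X/def2-TZVP//B3LYP-D3(BJ)/def2-SVP in the gas phase. How high is the climb to the six-membered ring of reacting atoms? The calculation finds a barrier of 72.2 kcal/mol in electronic energy above the minimum at the reactant end of the path at M06-2X/def2-TZVP//B3LYP-D3(BJ)/def2-SVP in the gas phase. Against that figure, the blind forecast of 70.0 kcal/mol for the barrier in electronic energy above the minimum at the reactant end of the path at M06-2X/def2-TZVP//B3LYP-D3(BJ)/def2-SVP in the gas phase was 2.2 kcal/mol too low.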